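The bonds to be made in `CC(=O)O/[CH:7]=[CH:9]\[CH:6]=[CH2:3].FC[CH:4]=[O:8]>>CC(=O)O[C@H:7]1[CH:9]=[CH:6][CH2:3][C@@H:4](CF)[O:8]1` are C3-C4 and C7-O8. C3 is the methylene end of the diene and C4 is the carbonyl carbon of the aldehyde, so C3-C4 joins the two carbon chains. C7 is the diene carbon that bears the ester oxygen and O8 is the aldehyde oxygen, so the new bond C7-O8 places two oxygens on C7. C4-O8 drops to a single bond. Along the diene chain, C3-C6 and C9-C7 each drop to a single bond, and C6-C9 rises to a double bond. C3, C4, O8, C7, C9 and C6 then make up a ring of six atoms, with the fluoromethyl group on C4 and the ester group on C7 through its oxygen. The step drawn here, read from left to right, is a hetero-Diels-Alder reaction of a diene with a heterodienophile. The saddle point treated here is the exo one, and its reacting atoms form a ring of six.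

How high is the climb to that saddle point? Does the number stay put when the level of theory changes, and does a continuum solvent move it? The level is ωB97M-V/def2-TZVP//B3LYP-D3(BJ)/def2-SVP in the gas phase, the energies are given in electronic energy and a barrier is counted from the separated molecules, unless something else is named. The calculation puts the climb at a 24.2 kcal/mol barrier in electronic energy above the separated molecules at ωB97M-V/def2-TZVP//B3LYP-D3(BJ)/def2-SVP in the gas phase.

One set of structures allows the levels to stand side by side: on the geometries optimised at B3LYP-D3(BJ)/def2-SVP, the saddle point's and those of the minima on both sides, the barrier in electronic energy above the separated molecules in the gas phase comes to 18.0 kcal/mol at B3LYP-D3(BJ)/def2-SVP, 17.3 kcal/mol at B3LYP-D3(BJ)/6-31G(d), 24.8 kcal/mol at ωB97X-D/6-311+G(d,p), 21.8 kcal/mol at ωB97X-D/def2-SVP and 24.2 kcal/mol at ωB97M-V/def2-TZVP. Measured from the geometry's own level, going from B3LYP-D3(BJ)/def2-SVP to B3LYP-D3(BJ)/6-31G(d)//B3LYP-D3(BJ)/def2-SVP, in electronic energy in the gas phase, moves the barrier, counted from the separated molecules, by 0.7 kcal/mol: the two values count as about the same. From that same reference, going from B3LYP-D3(BJ)/def2-SVP to ωB97X-D/def2-SVP//B3LYP-D3(BJ)/def2-SVP, in electronic energy in the gas phase, raises the barrier, counted from the separated molecules, by 3.8 kcal/mol. The third comparison starts there too: going from B3LYP-D3(BJ)/def2-SVP to ωB97X-D/6-311+G(d,p)//B3LYP-D3(BJ)/def2-SVP, in electronic energy in the gas phase, raises the barrier, counted from the separated molecules, by 6.8 kcal/mol.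

The solvent comes last. For the opening case, going from the gas phase to a conductor-like polarizable continuum model of acetonitrile at B3LYP-D3(BJ)/def2-SVP, in electronic energy, moves the barrier, counted from the separated molecules, by 0.9 kcal/mol: the two values count as about the same. The next case gives a further comparison: going from the gas phase to the SMD (solvation model based on density) continuum model of acetonitrile at B3LYP-D3(BJ)/def2-SVP, in electronic energy, moves the barrier, counted from the separated molecules, by 0.4 kcal/mol: the two values count as about the same. Two further comparisons remain. In the calculation, going from the gas phase to a conductor-like polarizable continuum model of toluene at B3LYP-D3(BJ)/def2-SVP, in electronic energy, moves the barrier, counted from the separated molecules, by 0.6 kcal/mol: the two values count as about the same. The remaining case completes the series: going from the gas phase to the SMD (solvation model based on density) continuum model of toluene at B3LYP-D3(BJ)/def2-SVP, in electronic energy, moves the barrier, counted from the separated molecules, by 0.4 kcal/mol: the two values count as about the same.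

Where does the step lead in energy, once the six-membered ring has closed? The path shows a reaction energy that comes to -23.8 kcal/mol in electronic energy between the minima at the two ends of the path at B3LYP-D3(BJ)/def2-SVP in the gas phase. The step has a reaction energy that comes to -27.8 kcal/mol in electronic energy between the minima at the two ends of the path at ωB97M-V/def2-TZVP//B3LYP-D3(BJ)/def2-SVP in the gas phase.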